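`O[CH:1]=[O:5].C/[CH:6]=[C:3](/C)N`

Let us put the bonds on the board: C6-C1 forms and C3-O5 forms. Those are the two new bonds. Inside each partner a double bond gives way: C3-C6 drops to a single bond, and C1-O5 drops to a single bond.

The partners are `O[CH:1]=[O:5]` and `C/[CH:6]=[C:3](/C)N`. In the acid, C1 carries a hydroxyl group and a hydrogen, and O5 is the doubly bonded oxygen. In the alkene, C3 carries the amino group and a methyl group, while C6 carries a methyl group and a hydrogen. Carbon joins carbon, oxygen joins the carbon that bears nitrogen, and we arrive at `C[CH:6]1[CH:1](O)[O:5][C:3]1(C)N`, a four-membered cyclic ether.

At the saddle point the reacting atoms C1, O5, C3 and C6 form a ring of four atoms. The saddle point and the minima on both sides of it were optimised at B3LYP-D3(BJ)/def2-SVP; each further level we write down is a single point on those structures.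

Now our questions. How high is the barrier at the level that produced the structures? What does the same step cost when the dispersion term is left out? And what do the two levels with the other basis set say?

Before any energy goes on the board we fix the convention: energies are given in electronic energy at B3LYP-D3(BJ)/def2-SVP in the gas phase, unless something else is named, and a barrier is counted from the separated molecules.

For the climb from the two free partners to the four-atom ring we write a 30.6 kcal/mol barrier in electronic energy above the separated molecules at B3LYP-D3(BJ)/def2-SVP in the gas phase.

Next we strip the correction, and the calculation finds a 36.4 kcal/mol barrier in electronic energy above the separated molecules at B3LYP/def2-SVP//B3LYP-D3(BJ)/def2-SVP in the gas phase. Comparing these two entries, at B3LYP-D3(BJ)/def2-SVP, in electronic energy, the D3(BJ) dispersion term lowers the barrier, counted from the separated molecules, by 5.8 kcal/mol.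

We turn to the next name in our column, which yields a 31.7 kcal/mol barrier in electronic energy above the separated molecules at M06-2X/def2-TZVP//B3LYP-D3(BJ)/def2-SVP in the gas phase. Against the starting entry, going from B3LYP-D3(BJ)/def2-SVP to M06-2X/def2-TZVP//B3LYP-D3(BJ)/def2-SVP, in electronic energy in the gas phase, raises the barrier, counted from the separated molecules, by 1.1 kcal/mol.

One name remains, and for it we note a 30.3 kcal/mol barrier in electronic energy above the separated molecules at ωB97M-V/def2-TZVP//B3LYP-D3(BJ)/def2-SVP in the gas phase. Set beside the starting entry, going from B3LYP-D3(BJ)/def2-SVP to ωB97M-V/def2-TZVP//B3LYP-D3(BJ)/def2-SVP, in electronic energy in the gas phase, moves the barrier, counted from the separated molecules, by 0.3 kcal/mol, which counts as about the same.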